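In the azide `C=CC[N:1]=[N+:5]=[N-:9]` an allyl group sits on N1, and N9 is the terminal nitrogen. In the alkene `C[C:3](C)=[CH:8]CC#N` C3 bears two methyl groups, while C8 bears one hydrogen and a methylene group that leads on to the cyano group. The step as drawn is `C=CC[N:1]=[N+:5]=[N-:9].C[C:3](C)=[CH:8]CC#N>>C=CC[N:1]1[N:5]=[N:9][C:3](C)(C)[C@H:8]1CC#N`. The new bonds are N1-C8 and N9-C3, and they close a ring of N1, N5, N9, C3 and C8. As drawn, from left to right, this step is a 1,3-dipolar cycloaddition of an azide to an alkene.

The forecaster reasoned that an alkyl azide would be a weak dipole. It thought the cyano group too remote to matter at C3 and C8. The two methyl groups on C3 should help the bond to N9 slightly, but they should also hinder the approach to C3. The forecaster expected a barrier above that of a terminal alkene with the same azide. For the reaction energy, the forecaster reasoned that trading two pi bonds for two sigma bonds should be favourable. It expected the loss of the azide's stabilisation to offset some of that gain, and it thought the quaternary ring carbon would reduce the gain further.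

How high is the barrier that the step must cross? Any answer needs a stated convention. The setting, unless another is named: electronic energy, ωB97M-V/def2-TZVP//B3LYP-D3(BJ)/def2-SVP, the gas phase, with a barrier measured from the separated molecules. The calculation gives a barrier of 21.3 kcal/mol above the separated molecules, in electronic energy at ωB97M-V/def2-TZVP//B3LYP-D3(BJ)/def2-SVP in the gas phase. The blind forecast of 27.0 kcal/mol for the barrier in electronic energy above the separated molecules at ωB97M-V/def2-TZVP//B3LYP-D3(BJ)/def2-SVP in the gas phase lies 5.7 kcal/mol over the calculated value.

The same saddle point can also be counted from another zero. The complex of the two partners serves as that starting point, with a barrier of 28.1 kcal/mol above the complex of the two partners, in electronic energy at ωB97M-V/def2-TZVP//B3LYP-D3(BJ)/def2-SVP in the gas phase. Counted from the complex of the two partners the barrier in electronic energy at B3LYP-D3(BJ)/def2-SVP in the gas phase is 9.3 kcal/mol higher than counted from the separated molecules. One caution: in a basis of this size each partner borrows the other's basis functions once the two are close, which lowers the complex and the transition state by a few kcal/mol against the separated molecules (basis-set superposition).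

The level of theory is the next thing to vary, with the geometries left untouched. Level after level on the same structures (the saddle point and the minima on both sides, from B3LYP-D3(BJ)/def2-SVP), the barrier in electronic energy above the separated molecules in the gas phase reads 14.5 kcal/mol at B3LYP-D3(BJ)/def2-SVP, 23.8 kcal/mol at B3LYP/6-31G(d), 23.7 kcal/mol at M06-2X/def2-TZVP, 19.2 kcal/mol at PBE0-D3(BJ)/def2-TZVP and 21.3 kcal/mol at ωB97M-V/def2-TZVP. Measured against the level of the geometries, in electronic energy in the gas phase, the change from B3LYP-D3(BJ)/def2-SVP to B3LYP/6-31G(d)//B3LYP-D3(BJ)/def2-SVP raises the barrier, counted from the separated molecules, by 9.3 kcal/mol. In a second comparison of this kind, in electronic energy in the gas phase, the change from B3LYP-D3(BJ)/def2-SVP to M06-2X/def2-TZVP//B3LYP-D3(BJ)/def2-SVP raises the barrier, counted from the separated molecules, by 9.2 kcal/mol. In a third, in electronic energy in the gas phase, the change from B3LYP-D3(BJ)/def2-SVP to PBE0-D3(BJ)/def2-TZVP//B3LYP-D3(BJ)/def2-SVP raises the barrier, counted from the separated molecules, by 4.7 kcal/mol.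

Continuum media come last. At B3LYP-D3(BJ)/def2-SVP, in electronic energy, a conductor-like polarizable continuum model of acetonitrile in place of the gas phase raises the barrier, counted from the separated molecules, by 1.8 kcal/mol. In the second model of that medium, at B3LYP-D3(BJ)/def2-SVP, in electronic energy, the SMD (solvation model based on density) continuum model of acetonitrile in place of the gas phase moves the barrier, counted from the separated molecules, by 0.6 kcal/mol: the two values count as about the same. For the other medium, at B3LYP-D3(BJ)/def2-SVP, in electronic energy, a conductor-like polarizable continuum model of toluene in place of the gas phase raises the barrier, counted from the separated molecules, by 1.2 kcal/mol. In its second model, at B3LYP-D3(BJ)/def2-SVP, in electronic energy, the SMD (solvation model based on density) continuum model of toluene in place of the gas phase moves the barrier, counted from the separated molecules, by 0.4 kcal/mol: the two values count as about the same.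

The step leads to `C=CCN1N=NC(C)(C)[C@H]1CC#N`. The path shows a -17.8 kcal/mol reaction energy between the minima at the two ends of the path, in electronic energy at B3LYP-D3(BJ)/def2-SVP in the gas phase. The step has a -23.6 kcal/mol reaction energy between the minima at the two ends of the path, in electronic energy at ωB97M-V/def2-TZVP//B3LYP-D3(BJ)/def2-SVP in the gas phase. The calculation yields a -32.1 kcal/mol reaction energy between the separate, relaxed molecules of the two sides, in electronic energy at ωB97M-V/def2-TZVP//B3LYP-D3(BJ)/def2-SVP in the gas phase. The blind forecast of -18.0 kcal/mol for the reaction energy in electronic energy between the separate, relaxed molecules of the two sides at ωB97M-V/def2-TZVP//B3LYP-D3(BJ)/def2-SVP in the gas phase lies 14.1 kcal/mol over the calculated value.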